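Which bonds have to be made and broken in `O=[C:7]([CH:2]=[N+:9]=[N-:5])[CH2:1]Cc1cccc(F)c1>>[N:5]#[N:9].O=[C:7]=[CH:2][CH2:1]Cc1cccc(F)c1`? C1-C2 forms, C1-C7 breaks and C2-N9 breaks. One bond is made and two are lost, all of them among the atoms C1, C2, C7 and N9.

What stands on the two sides? On the left there is one molecule, the diazo ketone `[N-]=[N+]=CC(=O)CCc1cccc(F)c1`. On the right there are two: molecular nitrogen, `N#N`, and the ketene `O=C=CCCc1cccc(F)c1`.

The step drawn here, read from left to right, is a Wolff rearrangement.

What changes at C7? In the reactant C7 is a carbonyl carbon: it carries the oxygen and is bonded to C1 and to C2. In the ketene it still carries the oxygen, and C2 is its one carbon neighbour. C7-C2 rises to a double bond, and C7 ends with a double bond on each of its two sides.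

What changes at C2? As drawn, C2 carries one hydrogen, is bonded to C7, and is doubly bonded to N9. The hydrogen stays on C2 on both sides of the arrow. In the ketene the neighbours of C2 are that hydrogen, C7 and C1, and no nitrogen remains on it.

What becomes of the two nitrogen atoms? In the reactant N9 bears a formal positive charge and N5 a formal negative charge. N9-N5 rises to a triple bond, and the pair leaves as a neutral molecule with no formal charges.

What sits on the carbon that moves? C1 is a methylene carbon: it carries two hydrogens and a further methylene group. That further group carries a benzene ring of six carbons, with a fluorine at the meta position to the chain. The ring, its fluorine and the further methylene group appear unaltered in the ketene, and C1 keeps both of its hydrogens.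

How does the carbon chain read at each end? In the reactant C7 stands between C2 and C1. In the ketene C2 stands between C7 and C1.

A bond's progress is the share made of its change in Wiberg bond order from end to end of the path; the energies, electronic, in the gas phase, at B3LYP-D3(BJ)/def2-SVP, count from the minimum at the reactant end of the path.

The step has a barrier of 43.4 kcal/mol and a reaction energy of -21.7 kcal/mol.

The saddle point has C1-C2 at 2.22 Å (bond order 0.18), C1-C7 at 1.59 Å (bond order 0.80) and C2-N9 at 2.20 Å (bond order 0.21).

At the saddle point the three forming and breaking bonds have come 40% of their way on the mean; its class, 90 steps computed alike, has a median of 40%, with eight of ten from 39% to 41%: this step lies at that median.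

These steps split at their median reaction energy, -23.2 kcal/mol: the more downhill half has its saddle points at a median of 40%, the other half at 40%: in this class the two halves do not part clearly; this step is of the less downhill half.

Three classes computed alike, in the order of their median reaction energies, each with that median and with the median of how far the bonds have come at its saddle points: 205 steps of the kind a 1,3-dipolar cycloaddition of a nitrile sulfide to an alkyne: -75.4 kcal/mol, 18%; this step's own class, 90 steps: -23.2 kcal/mol, 40%; 152 steps of the kind a [1,5]-sigmatropic shift of a silyl group around a cyclopentadiene ring: +1.4 kcal/mol, 51%. With the geometries unchanged, a better level, ωB97M-V/def2-TZVP, gives this step a barrier of 32.9 kcal/mol and a reaction energy of -32.2 kcal/mol. At ωB97M-V/def2-TZVP the median reaction energy for this step's class would be about -33 kcal/mol in place of -23.2 kcal/mol. At ωB97M-V/def2-TZVP the median reaction energy for the 1,3-dipolar cycloaddition of a nitrile sulfide to an alkyne would be about -83 kcal/mol in place of -75.4 kcal/mol.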